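`CC(C)/[CH:9]=[S+:8]/[O-:1].CC[C:7](C)=[CH2:5]>>CC[C@:7]1(C)[C@H:9](C(C)C)[S:8][O:1][CH2:5]1`

`CC(C)/[CH:9]=[S+:8]/[O-:1].COC[C:7](C)=[CH2:5]>>COC[C@:7]1(C)[C@H:9](C(C)C)[S:8][O:1][CH2:5]1`

The two reactions shown share their class: either one, taken from left to right as drawn, is a 1,3-dipolar cycloaddition of a sulfine (a thiocarbonyl oxide) to an alkene.

One group separates the two drawings: the ethyl member has an ethyl group on C7 where the methoxymethyl member has a methoxymethyl group, joined to C7 through its methylene carbon. On the left-hand side of each reaction stand two separate molecules. One is the same in both members: a sulfine with an isopropyl group on C9, C9 double-bonded to S8, a positive charge on S8 and a negative charge on O1. The other is an alkene, with its methylene end C5 double-bonded to C7, and C7 holds a methyl group and the changed group. On the right-hand side stands one molecule, a five-membered ring of C7, C9, S8, O1 and C5, with no formal charges. Two bonds form, the same in both members: C9-C7 and O1-C5. C9-S8 drops to a single bond, and C7-C5 drops to a single bond. Nothing is cut apart: those atoms stay joined in the ring. The changed group sits directly on C7 on both sides, an atom whose bonds change. On the left C7 is an alkene carbon; on the right it is a ring carbon bonded to C9 and C5.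

The structures of reactants and products were optimised once, at B3LYP-D3(BJ)/def2-SVP, and both levels use them; a reaction energy is, for both members, the difference between the separate, relaxed molecules of the two sides, left-hand side subtracted from right-hand side; the four reaction energies are electronic energies, computed for the gas phase; a difference of 1.0 kcal/mol or less is too close to call; above that, the lower reaction energy is the more negative or less positive one.

Taken at B3LYP-D3(BJ)/def2-SVP, the reaction energy is -39.6 kcal/mol in the ethyl member's case and -42.3 kcal/mol in the methoxymethyl member's: a difference of 2.7 kcal/mol, and the methoxymethyl member lies lower.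

At B3LYP-D3(BJ)/def2-TZVP, -21.2 kcal/mol is computed as the reaction energy of the ethyl member, -22.6 kcal/mol as that of the methoxymethyl member; the two differ by 1.4 kcal/mol, with the methoxymethyl member the lower.

The difference, the methoxymethyl member's reaction energy less the ethyl member's, is what a formal exchange would cost or give: the methoxymethyl member's reaction forwards together with the ethyl member's backwards.

Between B3LYP-D3(BJ)/def2-SVP and B3LYP-D3(BJ)/def2-TZVP the shifts in reaction energy are +18.4 kcal/mol for the ethyl member, +19.7 kcal/mol for the methoxymethyl member; with its sign, the difference is -2.7 kcal/mol before and -1.4 kcal/mol after the change, 1.3 kcal/mol apart.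

For this class the count runs over 480 pairs, which draw on 376 reactions: signs aside, the median is 18.3 kcal/mol for a reaction energy's shift and 0.6 kcal/mol for a difference's change, and 1.5 kcal/mol bounds the change in eight pairs out of ten; of 374 pairs with a lower member at B3LYP-D3(BJ)/def2-SVP, that member is still the lower at B3LYP-D3(BJ)/def2-TZVP in 329, the other one in 2, and the call is too close in 43; that count includes this pair.

Given a further pair from this class, take the difference as it stands at B3LYP-D3(BJ)/def2-SVP and use that value at B3LYP-D3(BJ)/def2-TZVP: eight pairs out of ten stay within 1.5 kcal/mol; the ranking is kept in 329 of 374 ranked pairs; single reaction energies are shifted at least twice as much, 18.3 kcal/mol against 0.6 kcal/mol in the median; the accuracy of either level is not what these counts test.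

For this pair the rule is off by 1.3 kcal/mol, a miss within the 1.5 kcal/mol that covers eight pairs in ten; and the methoxymethyl member keeps the lower reaction energy from B3LYP-D3(BJ)/def2-SVP to B3LYP-D3(BJ)/def2-TZVP.

How often such an estimate holds was counted on some computed cases of the class; for further cases it may hold less often.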